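Two molecules meet in the reaction as drawn: `FC(F)[C:9]#[N+:8][S-:5].CC[CH:7]=[C:6](C)C>>CC[C@@H:7]1[S:5][N:8]=[C:9](C(F)F)[C:6]1(C)C`. On the left stands the dipole `FC(F)[C:9]#[N+:8][S-:5]`, a chain of carbon, nitrogen and sulfur with a difluoromethyl group on C9. In the other member the same chain is `[CH:9]#[N+:8][S-:5]`, with a hydrogen on C9. The partner in both is the alkene `CC[CH:7]=[C:6](C)C`, which carries two methyl groups on C6 and an ethyl group on C7. C9-C6 forms and S5-C7 forms. The product `CC[C@@H:7]1[S:5][N:8]=[C:9](C(F)F)[C:6]1(C)C` is a five-membered ring. The group that varies sits on C9 itself, an atom that gains a bond, and its new partner is C6, the carbon with the two methyl groups.

What should this one change do to the barrier? The forecaster reasoned that the three alkyl groups would make the alkene the electron donor toward the empty orbital of the dipole. It reasoned that a difluoromethyl group on C9 would lower that empty orbital and strengthen the interaction. The forecaster also expected a penalty, since C9 would have to approach C6 and its two methyl groups. It thought that the parent dipole would be somewhat more reactive by nature. The forecaster concluded that the electronic gain would slightly outweigh both, and that the difluoromethyl member would have a modestly lower barrier.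

Barriers are counted from the separated molecules; unless something else is named they are given in electronic energy, in the gas phase, at ωB97M-V/def2-TZVP//B3LYP-D3(BJ)/def2-SVP. On the direction, the blind forecast that the difluoromethyl member would have the lower barrier holds: the barrier in electronic energy above the separated molecules at ωB97M-V/def2-TZVP//B3LYP-D3(BJ)/def2-SVP in the gas phase for the hydrogen member, 10.9 kcal/mol, is higher than that for the difluoromethyl member, 7.9 kcal/mol. The blind forecast of 1.5 kcal/mol for the gap by which the difluoromethyl member would lie below the other, both barriers taken in electronic energy above the separated molecules at ωB97M-V/def2-TZVP//B3LYP-D3(BJ)/def2-SVP in the gas phase, came out 1.5 kcal/mol too small, which counts as a hit.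

With the difluoromethyl group on C9, the barrier in electronic energy above the separated molecules at ωB97M-V/def2-TZVP//B3LYP-D3(BJ)/def2-SVP in the gas phase of the difluoromethyl member lies 3.0 kcal/mol below that of the hydrogen member.

Where does each member end? The reaction energy in electronic energy between the separate, relaxed molecules of the two sides at ωB97M-V/def2-TZVP//B3LYP-D3(BJ)/def2-SVP in the gas phase for the difluoromethyl member, -60.9 kcal/mol, is lower than that for the hydrogen member, -52.9 kcal/mol.

Now the transition states of the two members, one bond at a time. Bond orders are Wiberg bond orders in the IAO basis and charges are IAO charges, at B3LYP-D3(BJ)/def2-SVP. The transition state is early in both members. Across the forming bonds and the alkene carbons, the two members are about the same in the share of its change in bond order that C9-C6 has made, the share of its change in bond order that S5-C7 has made, the charge on C6 and the charge on C7, all at the transition state.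

What remains is what differs. The group was changed on C9, the dipole end of C9-C6. Here the calculation finds that the charge on C9 at the transition state of the hydrogen member, -0.05 e, is more negative than that at the transition state of the difluoromethyl member, 0.04 e.

The other forming bond, S5-C7, has the sulfur at its end. At that atom, the charge on S5 at the transition state of the difluoromethyl member, 0.02 e, is more positive than that at the transition state of the hydrogen member, -0.03 e.

Does the charge on S5 go along with the barrier in this pair?

In this pair the lower barrier in electronic energy above the separated molecules at ωB97M-V/def2-TZVP//B3LYP-D3(BJ)/def2-SVP in the gas phase goes with the more positive charge on S5 at the transition state.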